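Groups on the reacting atoms first, reading from the drawing: `C/[CH:8]=[N+:7](/C)[O-:6].CCC/[CH:2]=[CH:9]/C>>CCC[C@@H:2]1[O:6][N:7](C)[C@@H:8](C)[C@H:9]1C`. On the left, C8 carries a methyl group and one hydrogen and is double-bonded to N7. N7 carries a second methyl group and the formal positive charge, and O6 on N7 carries the formal negative charge. In the alkene, C2 carries a propyl group and C9 a methyl group, with one hydrogen on each.

As drawn, from left to right, this step is a 1,3-dipolar cycloaddition of a nitrone to an alkene.

Two bonds form, C8-C9 and O6-C2, and the product has a five-membered ring of O6, N7, C8, C9 and C2. C8-N7 drops to a single bond and C9-C2 drops to a single bond. The transition state in these notes is the exo one.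

So what's open? How high does this saddle point stand over the two separated molecules? And when somebody says "the barrier", which number for this one saddle point do they mean?

Baseline first. The level is ωB97M-V/def2-TZVP//B3LYP-D3(BJ)/def2-SVP in the gas phase, the energies are given in electronic energy and a barrier is counted from the separated molecules, unless something else is named. For the exo saddle point, the calculation finds a 19.9 kcal/mol barrier at ωB97M-V/def2-TZVP//B3LYP-D3(BJ)/def2-SVP in the gas phase, in electronic energy, above the separated molecules.

Now walk through the kinds of energy. Zero-point energy comes next, and with it the saddle point stands at a 21.8 kcal/mol barrier at ωB97M-V/def2-TZVP//B3LYP-D3(BJ)/def2-SVP in the gas phase, in electronic energy with zero-point energy, above the separated molecules. The barrier, counted from the separated molecules, rises by 1.9 kcal/mol when electronic energy with zero-point energy takes the place of electronic energy at B3LYP-D3(BJ)/def2-SVP in the gas phase.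

Enthalpy is the next stop, with a 20.8 kcal/mol barrier at ωB97M-V/def2-TZVP//B3LYP-D3(BJ)/def2-SVP in the gas phase, in enthalpy, above the separated molecules. The barrier, counted from the separated molecules, moves by 0.9 kcal/mol when enthalpy takes the place of electronic energy at B3LYP-D3(BJ)/def2-SVP in the gas phase: the two values count as about the same.

Then free energy. The free energy of activation is the difference in Gibbs free energy between the transition state and the separated reactants in their standard state, the quantity that enters the rate expression of transition state theory.

With all modes harmonic, this saddle point has a 35.5 kcal/mol barrier at ωB97M-V/def2-TZVP//B3LYP-D3(BJ)/def2-SVP in the gas phase, in free energy (harmonic, 1 atm), above the separated molecules. The barrier, counted from the separated molecules, rises by 15.6 kcal/mol when free energy (harmonic, 1 atm) takes the place of electronic energy at B3LYP-D3(BJ)/def2-SVP in the gas phase.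

Changing the treatment of the low modes brings a 35.8 kcal/mol barrier at ωB97M-V/def2-TZVP//B3LYP-D3(BJ)/def2-SVP in the gas phase, in free energy (low modes after Grimme, 1 atm), above the separated molecules. Going back to harmonic modes and changing the standard state brings a 33.6 kcal/mol barrier at ωB97M-V/def2-TZVP//B3LYP-D3(BJ)/def2-SVP in the gas phase, in free energy (harmonic, 1 M), above the separated molecules. Making both changes brings a 33.9 kcal/mol barrier at ωB97M-V/def2-TZVP//B3LYP-D3(BJ)/def2-SVP in the gas phase, in free energy (low modes after Grimme, 1 M), above the separated molecules. The barrier, counted from the separated molecules, rises by 14.0 kcal/mol when free energy (low modes after Grimme, 1 M) takes the place of electronic energy at B3LYP-D3(BJ)/def2-SVP in the gas phase.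

Last, where the step leads.

The step shows a -23.7 kcal/mol reaction energy at ωB97M-V/def2-TZVP//B3LYP-D3(BJ)/def2-SVP in the gas phase, in electronic energy, between the minima at the two ends of the path.

The path has a -18.2 kcal/mol reaction energy at B3LYP-D3(BJ)/def2-SVP in the gas phase, in electronic energy, between the minima at the two ends of the path.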